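Exam question: describe what happens along the path of the step `Clc1ccccc1[N:3]=[N+:7]=[N-:9].O=C1OC[CH:6]=[CH:1]1>>O=C1OC[C@H:6]2[N:3](c3ccccc3Cl)[N:7]=[N:9][C@@H:1]12`, from the reactant end to the product end.

Two bonds have to be made, N3-C6 and N9-C1, and as drawn no bond is broken outright. N3-C6 joins the azide nitrogen that bears the chlorophenyl ring to C6, the alkene carbon next to the ring methylene. N9-C1 joins the terminal azide nitrogen to C1, the alkene carbon next to the carbonyl group. Along with these, N3-N7 drops to a single bond and C6-C1 drops to a single bond. N7 stays between N3 and N9, and N9-N7 is drawn as a double bond on both sides. The azide carries formal charges on N7 and N9; the product carries none. The chlorine stands on the aromatic carbon beside the one bonded to N3, and the carbonyl group and the ring oxygen of the lactone are drawn alike on both sides. The product is two five-membered rings that share C6-C1: the lactone ring and a new ring of N3, N7, N9, C1 and C6.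

As drawn, from left to right, this step is a 1,3-dipolar cycloaddition of an azide to an alkene.

In what comes next, by bond order is meant the Wiberg bond order in the IAO basis. Further, unless something else is named, barriers are counted from the complex of the two partners and given in electronic energy, in the gas phase, at B3LYP-D3(BJ)/def2-SVP.

The atoms to watch are N3 and C6 on one side and N9 and C1 on the other: once 2% of the stretch of the path in which the bonds change lies behind, the electronic energy at B3LYP-D3(BJ)/def2-SVP in the gas phase has come to 9.6 kcal/mol above the complex of the two partners; N3-C6 measures 2.51 Å (bond order 0.06), N9-C1 measures 2.63 Å (0.04).

Where does the transition state lie? The transition state lies at 49% of the stretch of the path in which the bonds change.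

How high does it stand? The climb comes out as a barrier that comes to 21.0 kcal/mol above the complex of the two partners, in electronic energy at B3LYP-D3(BJ)/def2-SVP in the gas phase. Beside it stands a barrier that comes to 23.6 kcal/mol above the complex of the two partners, in electronic energy at ωB97M-V/def2-TZVP//B3LYP-D3(BJ)/def2-SVP in the gas phase.

How far have the forming bonds got at that point? The two forming bonds have made 39% of their change in bond order at the transition state, on average: by that measure (under 40% early, over 60% late) it is early; where it lies on the way, in per cent of the stretch, is another measure.

Which of N3-C6 and N9-C1 has come further there? At the transition state, N3-C6 and N9-C1 are about equally far along.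

Do the two change one after the other or at once? Along the path N3-C6 and N9-C1 change together. N3-C6 is half changed at 56% of the stretch of the path in which the bonds change, and N9-C1 is half changed at 57% of that stretch. The path has a single stage.

Look again at N3-C6 and N9-C1: once 96% of the stretch of the path in which the bonds change lies behind, the electronic energy at B3LYP-D3(BJ)/def2-SVP in the gas phase has come to 4.6 kcal/mol below the complex of the two partners; N3-C6 measures 1.57 Å (bond order 0.89), N9-C1 measures 1.62 Å (0.89).

From the point at 96% of that stretch the energy has 6.5 kcal/mol yet to fall to the minimum at the product end of the path. The step has a -11.1 kcal/mol reaction energy between the minima at the two ends of the path, in electronic energy at B3LYP-D3(BJ)/def2-SVP in the gas phase.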